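`C[C:2](=[CH2:5])[C-:7](F)[N+:8](C)=[CH2:1]`

One group changes, and I start there. On C7 the fluoro member carries a fluorine atom, and the dimethoxymethyl member carries a carbon with two methoxy groups on it. Everything else in the two reactants is identical. Here is the fluoro reaction: `C[C:2](=[CH2:5])[C-:7](F)[N+:8](C)=[CH2:1]>>C[C:2]1=[C:7](F)[N:8](C)[CH2:1][CH2:5]1`. Here is the dimethoxymethyl one: `COC(OC)[C-:7]([C:2](C)=[CH2:5])[N+:8](C)=[CH2:1]>>COC(OC)[C:7]1=[C:2](C)[CH2:5][CH2:1][N:8]1C`.

I read the fluoro drawing. C7 bears the formal minus charge and N8 the formal plus charge. C7 is bonded to both C2 and N8. C2 holds a double bond to C5, and N8 holds a double bond to C1. The one new bond is C1-C5. The product has a five-membered ring and carries no formal charges. C7-C2 rises to a double bond. N8-C1 drops to a single bond. C2-C5 drops to a single bond.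

Where does the change sit? C7 is neither end of C1-C5. It stands next to C2 and N8, and these two carry the ends of the new bond.

Two questions are open. How high is the barrier in each member? How long is C1-C5 at each transition state?

I take the barrier now, and I fix my terms: energies are given in electronic energy at ωB97M-V/def2-TZVP//B3LYP-D3(BJ)/def2-SVP in the gas phase and a barrier is counted from the reactant at its lowest located minimum, unless something else is named. From the dimethoxymethyl member to the fluoro member the barrier in electronic energy above the reactant at its lowest located minimum at ωB97M-V/def2-TZVP//B3LYP-D3(BJ)/def2-SVP in the gas phase goes down by 1.2 kcal/mol, from 7.1 kcal/mol to 5.9 kcal/mol.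

Next I turn to the transition states, and again I fix my terms: by bond order is meant the Wiberg bond order in the IAO basis, by charge the IAO charge, at B3LYP-D3(BJ)/def2-SVP. The transition state is early in both members.

I start with C1-C5, the one bond that forms. C1-C5 at the transition state of the dimethoxymethyl member, 2.44 Å, is shorter than that bond at the transition state of the fluoro member, 2.52 Å.

Now I look at the two ends of that new bond, one atom at a time. The charge on C1 at the transition state of the fluoro member, -0.30 e, is more negative than that at the transition state of the dimethoxymethyl member, -0.25 e. The charge on C5 at the transition state of the dimethoxymethyl member, -0.36 e, and that at the transition state of the fluoro member, -0.34 e, are about the same.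

Where does each path end? Both end at the ring. The reaction energy in electronic energy between the reactant and the product, each at its lowest located minimum at ωB97M-V/def2-TZVP//B3LYP-D3(BJ)/def2-SVP in the gas phase for the dimethoxymethyl member, -49.6 kcal/mol, is higher than that for the fluoro member, -52.0 kcal/mol.

I look at the two barriers again. The barrier in electronic energy above the reactant at its lowest located minimum at B3LYP-D3(BJ)/def2-SVP in the gas phase for the dimethoxymethyl member, 7.5 kcal/mol, and that for the fluoro member, 6.9 kcal/mol, are about the same.

And the C1-C5 distance at the transition state, beside the barrier?

In this pair the lower barrier in electronic energy above the reactant at its lowest located minimum at ωB97M-V/def2-TZVP//B3LYP-D3(BJ)/def2-SVP in the gas phase goes with the longer C1-C5 distance at the transition state.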